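`O=[C:7]1[CH2:2]/[C:9](=C\c2ncco2)[O:5]1`

Reading the drawing, reacting atoms one at a time. C7 carries a carbonyl oxygen. C2 is a bare methylene. C9 carries an exocyclic double bond to a methine carbon, and that methine bears an oxazole ring, attached through the ring carbon between its nitrogen and oxygen. O5 is the ester oxygen of the lactone.

The step as drawn: `O=[C:7]1[CH2:2]/[C:9](=C\c2ncco2)[O:5]1>>O=[C:7]=[CH2:2].C(c1ncco1)=[C:9]=[O:5]`.

The step drawn here, read from left to right, is a [2+2] cycloreversion of a 4-alkylidene beta-lactone to two ketenes.

Left side: one molecule, `O=[C:7]1[CH2:2]/[C:9](=C\c2ncco2)[O:5]1`, a lactone whose ring has four members, three carbons and one oxygen, with the alkylidene arm outside the ring. Right side: two molecules. `[CH2:2]=[C:7]=O` is the parent ketene, unsubstituted, and it takes C7 and C2 away with it. `[O:5]=[C:9]=Cc1ncco1` is a ketene with the oxazole ring on its terminal carbon, and it takes C9 and O5.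

Two bonds break: C2-C9, which joins the methylene to the alkylidene carbon, and C7-O5, the acyl-oxygen bond of the ester. No new pair of atoms gets joined. C2-C7 rises to a double bond, and O5-C9 rises to a double bond. C7 ends as the central carbon of the parent ketene, with C2 as its methylene end. C9 ends as the central carbon of the substituted ketene, with O5 as its oxygen.

In this class one molecule becomes two; a single level serves throughout, B3LYP-D3(BJ)/def2-SVP in the gas phase, for geometries and harmonic frequencies too; the two reaction energies told here are taken between the separate, relaxed molecules of the two sides, as the product side's energy less the reactant side's; 298.15 K, every species an ideal gas at 1 atm. In electronic energy the reaction energy is 30.3 kcal/mol, in free energy 13.1 kcal/mol: this step's correction comes to -17.2 kcal/mol. By itself the entropy term is -13.5 kcal/mol: each of the two products has translation and rotation of its own, where the one reactant had a single share; beside the entropy term stands -3.7 kcal/mol of zero-point energy and thermal enthalpy. Across all classes, over 8,144 computed steps in which one molecule becomes two (none larger than 24 non-hydrogen atoms), the median of the corrections is -15.1 kcal/mol and four in five fall between -17.1 kcal/mol and -13.3 kcal/mol; a step of an unknown class can go by this: take 15.1 kcal/mol off its electronic reaction energy, give or take 2.0 kcal/mol. The margin is too narrow for some kinds of splitting, though, which take off about 18 kcal/mol. -17.2 kcal/mol is the median correction of 54 counted steps of this one class; four in five of them lie from -17.7 kcal/mol to -16.9 kcal/mol; this step lies inside that range. To estimate the reaction energy in free energy of a further step of this class, take 17.2 kcal/mol off its electronic reaction energy and allow 0.5 kcal/mol (how far that range reaches from its median); the two margins come from how far the corrections scatter; the error of the level itself is in neither. Here the rule by the count of molecules yields 15.2 kcal/mol and the calculation 13.1 kcal/mol: a gap of 2.1 kcal/mol, outside that rule's margin of 2.0 kcal/mol. With the class's median, 30.3 kcal/mol less 17.2 kcal/mol, the estimate for this step, 13.1 kcal/mol, meets the computed value to the tenth; of the two the class's rule lands nearer.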